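The step `C[N@@+:1](c1cc(F)cc(F)c1)([CH2:9][C:7]#[CH:8])[O-:5]>>C[N:1](c1cc(F)cc(F)c1)[O:5][CH:8]=[C:7]=[CH2:9]` requires C8-O5 to form and C9-N1 to break. As drawn, from left to right, this step is a [2,3] shift of propargylamine N-oxides to O-allenyl hydroxylamines. In the reactant, N1 carries a formal positive charge and bears four groups: a methyl group, a difluorophenyl ring, the oxygen O5 with its formal negative charge, and the methylene carbon C9 of a three-carbon chain that ends in the alkyne carbon C8. In the product, O5 stays bonded to N1 and is also bonded to C8, and no formal charges remain. Along the chain, C7-C9 rises to a double bond. C8-C7, a triple bond as drawn, drops to a double bond, and the chain ends up as an allene. The saddle point and the minima on both sides were optimised at B3LYP-D3(BJ)/def2-SVP in gas phase, and every other level here is a single point on those structures. How high is the barrier at the level of the optimisation? What does each of the other levels give for the barrier, and what for the reaction energy?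

Unless something else is named, an energy here is an electronic energy at B3LYP-D3(BJ)/def2-SVP in the gas phase and a barrier is counted from the reactant at its lowest located minimum. The reference for all that comes next is a 12.1 kcal/mol barrier in electronic energy above the reactant at its lowest located minimum at B3LYP-D3(BJ)/def2-SVP in the gas phase. The product stands at a reaction energy that comes to -27.3 kcal/mol in electronic energy between the reactant and the product, each at its lowest located minimum at B3LYP-D3(BJ)/def2-SVP in the gas phase.

The next level keeps the basis set and names another functional, and its single points yield a 15.0 kcal/mol barrier in electronic energy above the reactant at its lowest located minimum at PBE0-D3(BJ)/def2-SVP//B3LYP-D3(BJ)/def2-SVP in the gas phase. Going from B3LYP-D3(BJ)/def2-SVP to PBE0-D3(BJ)/def2-SVP//B3LYP-D3(BJ)/def2-SVP, in electronic energy in the gas phase, raises the barrier, counted from the reactant at its lowest located minimum, by 2.9 kcal/mol. For the step from end to end, the calculation arrives at a reaction energy that comes to -27.4 kcal/mol in electronic energy between the reactant and the product, each at its lowest located minimum at PBE0-D3(BJ)/def2-SVP//B3LYP-D3(BJ)/def2-SVP in the gas phase.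

The two remaining levels carry other basis sets. What do they give? One answer is a 22.9 kcal/mol barrier in electronic energy above the reactant at its lowest located minimum at M06-2X/6-311+G(d,p)//B3LYP-D3(BJ)/def2-SVP in the gas phase. Going from B3LYP-D3(BJ)/def2-SVP to M06-2X/6-311+G(d,p)//B3LYP-D3(BJ)/def2-SVP, in electronic energy in the gas phase, raises the barrier, counted from the reactant at its lowest located minimum, by 10.8 kcal/mol. The two ends of the step at that level are separated by a reaction energy that comes to -18.3 kcal/mol in electronic energy between the reactant and the product, each at its lowest located minimum at M06-2X/6-311+G(d,p)//B3LYP-D3(BJ)/def2-SVP in the gas phase.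

The last level in the series supplies a 21.8 kcal/mol barrier in electronic energy above the reactant at its lowest located minimum at ωB97M-V/def2-TZVP//B3LYP-D3(BJ)/def2-SVP in the gas phase. Going from B3LYP-D3(BJ)/def2-SVP to ωB97M-V/def2-TZVP//B3LYP-D3(BJ)/def2-SVP, in electronic energy in the gas phase, raises the barrier, counted from the reactant at its lowest located minimum, by 9.7 kcal/mol. Its single points on the two minima give a reaction energy that comes to -20.1 kcal/mol in electronic energy between the reactant and the product, each at its lowest located minimum at ωB97M-V/def2-TZVP//B3LYP-D3(BJ)/def2-SVP in the gas phase.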